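The whole question starts from one drawing: `C=[C:5]([CH:1]=O)/[CH:6]=[N:2]/N>>C=[C:5]=[CH:6][N:2](N)[CH:1]=O`. The forecaster reasoned that the formyl group would shift as a unit from C5 to N2. C1 would leave C5 and attach to the hydrazone nitrogen, while the electron pair released on C5 would become the new cumulated double bond of the allene. The former carbon-nitrogen double bond would become a single bond. The forecaster pictured a four-centred arrangement of C1, C5, C6 and N2, with the carbonyl carbon bridging the gap.

What should such a shift cost? The forecaster argued that a saturated carbon would make this kind of shift only with great difficulty. It reasoned that an acyl group could slip its carbonyl pi system into the plane of the migrating framework. The lone pair on N2 would then attack the carbonyl carbon, and the old C5-C1 bond would donate into the emerging allene. That pseudopericyclic arrangement should avoid the worst orbital mismatch. The forecaster judged the four-membered geometry to remain tight, and it expected the barrier to pay for that.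

And where on the path should the transition state lie? The forecaster reasoned that the product would gain a stabilised amide-like formyl hydrazide. That gain should be set against lost conjugation in the reactant and against the cost of the allene. The two ends of the path should then lie close in energy, which would put the transition state near the middle. The forecaster concluded that the transition state would be central.

What of the two partial bonds? The forecaster expected both to be long and of comparable length. The breaking C5-C1 bond should be slightly the longer of the pair, since carbon-carbon bonds should exceed carbon-nitrogen bonds in length.

All of this came from structures alone, and each part of it now needs a number. The first thing to establish is whether the change is a single event at all. Along the path the bonds change in one stage, and the saddle point carries a single imaginary frequency of 502i cm-1.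

Then comes the height, and an energy means nothing until its terms are clear: what follows is electronic energy at ωB97M-V/def2-TZVP on geometries from B3LYP-D3(BJ)/def2-SVP in the gas phase wherever nothing else is named, with each barrier counted from the minimum at the reactant end of the path. How high is the climb? The calculation arrives at a barrier in electronic energy above the minimum at the reactant end of the path at ωB97M-V/def2-TZVP//B3LYP-D3(BJ)/def2-SVP in the gas phase that comes to 55.5 kcal/mol. The blind forecast of 38.0 kcal/mol for the barrier in electronic energy above the minimum at the reactant end of the path at ωB97M-V/def2-TZVP//B3LYP-D3(BJ)/def2-SVP in the gas phase lies 17.5 kcal/mol under the calculated value.

And the balance of the whole step? Next comes a reaction energy of 10.6 kcal/mol in electronic energy between the minima at the two ends of the path at ωB97M-V/def2-TZVP//B3LYP-D3(BJ)/def2-SVP in the gas phase. At this level the two ends lie further apart in energy than the forecaster expected, with the product end the higher.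

The geometry has to be checked bond by bond. Take the bond that breaks: the optimised structures have C5-C1 at 1.50 Å at the reactant end of the path and C5-C1 at 1.92 Å at the transition state. The forecast of 2.02 Å for C5-C1 is 0.10 Å longer than the calculated value and counts as a hit.

Now the bond that forms: the computed path has C1-N2 at 1.37 Å at the product end of the path and C1-N2 at 1.55 Å at the transition state. The forecast of 1.90 Å for C1-N2 is 0.35 Å longer than the calculated value.

Can a length alone say how far a bond has changed? A second measure is needed for that: the charges are IAO charges and the bond orders are of Wiberg's kind, in the IAO basis, at B3LYP-D3(BJ)/def2-SVP. The calculation assigns a C1-N2 bond order of 0.77 at the transition state and a C5-C1 bond order of 0.50. Through C6 run a C5-C6 bond order of 1.36 and a C6-N2 bond order of 1.45.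

What do those orders come to as progress along each bond? C1-N2 has covered 65% of the way to its product bond order, and C5-C1 has covered 51% of the way to its product bond order.

Has charge shifted on the way to this point? On the nitrogen that is attacked, the calculation assigns -0.15 e on N2 at the reactant end of the path and 0.00 e on N2 at the transition state. The migrating carbon has 0.25 e on C1 at the reactant end of the path and 0.24 e on C1 at the transition state. The carbon it leaves has -0.05 e on C5 at the reactant end of the path and -0.10 e on C5 at the transition state.

Which motion carries the molecule across the saddle point? Of the stretching of the two forming and breaking bonds in the imaginary mode, C5-C1 makes up 82%.

One question remains: where does the transition state stand on the path? On average the two forming and breaking bonds stand at 58% of their change in bond order at the transition state. The blind forecast that the transition state would be central holds: this is a central transition state.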